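Start with the groups that sit on the reacting atoms, as you can read them off the drawing: `[CH:3]#[N+:8][CH2-:9].CO/[CH:4]=[CH:6]/C#N>>CO[C@H:4]1[CH2:9][N:8]=[CH:3][C@@H:6]1C#N`. Take the alkene, `CO/[CH:4]=[CH:6]/C#N`. Its two double-bonded carbons are C4 and C6. C4 carries a methoxy group and one hydrogen, and C6 carries a cyano group and one hydrogen. The drawing places those two groups on opposite sides of the double bond, so you are looking at the trans alkene.

Now the other partner, `[CH:3]#[N+:8][CH2-:9]`. What is it? It is a chain of three heavy atoms: C3, N8 and C9. C3 is a terminal carbon with one hydrogen, triple-bonded to N8. N8 bears a formal positive charge. C9 is a methylene end with a formal negative charge. Neither end of this chain carries a substituent, just hydrogen.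

Which atoms have to meet? Look at the product, `CO[C@H:4]1[CH2:9][N:8]=[CH:3][C@@H:6]1C#N`, and walk round its ring: C4, C9, N8, C3, C6 and back to C4. That makes five atoms, so a five-membered ring has closed. C3 is now bonded to C6, the carbon with the cyano group, and C9 is now bonded to C4, the carbon with the methoxy group. So two bonds form: C3-C6 and C9-C4. C6-C4 drops to a single bond. And the chain? In the product N8 is joined to C3 by a double bond and to C9 by a single bond, and it bears no formal charge. C3 keeps its hydrogen. C4 and C6 are now stereocentres, and each still holds its own group.

How high is the barrier to joining these two partners?

No structure was relaxed in a solvent: each number there rests on single points at the gas-phase geometries and is set against the gas phase; energies are electronic, at B3LYP-D3(BJ)/def2-SVP, the barrier counted from the complex of the two partners; 0.5 kcal/mol or less counts as about the same.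

For the saddle point of this step, the calculation gives a barrier of 13.5 kcal/mol in the gas phase.

In acetonitrile the conductor-like model lowers the barrier by 2.3 kcal/mol and SMD lowers it by 2.2 kcal/mol.

In toluene the conductor-like model lowers the barrier by 1.2 kcal/mol and SMD lowers it by 0.9 kcal/mol.

Of the two solvents in the conductor-like model, acetonitrile gives the lower barrier, by 1.1 kcal/mol.

The charges are IAO charges.

The labelled atoms are C3, N8 and C9 of the three-atom chain and C4 and C6 of the alkene, and the bonds that change at them are C3-C6 and C9-C4, which form, C6-C4, which drops to a single bond, and N8-C9.

At the transition state the labelled atoms bear 0.26 e less charge, signs aside, than at the reactant end of the path.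

Of every 100 steps computed alike whose labelled atoms bear over 0.10 e less charge, signs aside, at the transition state, acetonitrile in the conductor-like model lowers the barrier in 31, leaves it about the same in 36 and raises it in 33: this step is one of the 31 with the lower barrier; in SMD acetonitrile lowers this step's barrier.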